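How high is the barrier of this rearrangement, and how long are the two changing bonds at its transition state?

Let us begin with what the forecaster had in hand. It could see the structures and the bonds that change, and it could see no number from the calculation. The step as drawn is this: `[C@]1(C)(/C=C/C[C@](C)(O)C=C)O[C@@H](CC1)[C@@](C)(O)/[CH:7]=[C:3](/C=C(C)C)[O:4][CH2:6][CH:2]=[CH2:1]>>[CH2:6]=[CH:2][CH2:1][C@@H:7]([C:3](=[O:4])C=C(C)C)[C@@]([C@@H]1CC[C@](O1)(C)/C=C/C[C@@](O)(C)C=C)(O)C`

As drawn, the step is the Claisen rearrangement of an allyl enol ether.

Read the reactant with me. O4 is bonded to C3 and to C6, C3 is double-bonded to C7, and the allyl group ends in the methylene carbon C1. In the product, C1 is bonded to C7, O4 is a ketone oxygen on C3, and C6 is a terminal methylene. So C1-C7 forms and C6-O4 breaks. In the same step, C3-C7 becomes a single bond, O4-C3 turns into a double bond, C2-C6 turns into a double bond, and C1-C2 drops to a single bond.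

Now the forecaster's thinking. The forecaster reasoned from the barrier of the parent rearrangement. It reasoned that the conjugated group at C3 would stabilise an oxyallyl-like fragment and so lower the barrier. The tertiary carbinol centre next to C7 should hinder the approach of C1, and that should offset part of the gain. The forecaster judged that the hydroxyl group would have a small net effect. The forecaster expected C6-O4 to stretch slightly past its length in the parent rearrangement because the oxyallyl-like fragment would be stabilised. It expected C1-C7 to be long because the carbinol centre would hinder C1 and carbon-carbon bond formation would be early.

Let us turn to the calculation. The neural network potential OrbMol v2 supplied both geometries and energies. Gas-phase electronic energy is meant, counted from the reactant-side minimum, save where noted.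

Take the height of the step. The calculation returns a barrier that comes to 27.9 kcal/mol. The blind guess of 26.5 kcal/mol for the barrier ended up 1.4 kcal/mol too low. For the step as a whole, there is a reaction energy that comes to -20.8 kcal/mol between the minima at either end. The path started from a single starting conformer.

Next, look inside the saddle point. GFN2-xTB gave the Wiberg bond orders. The enol part has a C3-C7 bond order of 1.42 in the transition structure beside an O4-C3 bond order of 1.32. The allyl part has a C2-C6 bond order of 1.38 beside a C1-C2 bond order of 1.55.

Now the bond that breaks. The reactant has C6-O4 measuring 1.44 Å at the start of the path. The transition state has a C6-O4 bond order of 0.43 in the transition structure and a C6-O4 distance of 1.93 Å at the saddle. The guess of 2.02 Å for C6-O4 lay 0.09 Å too long.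

The new bond remains. The product has C1-C7 of length 1.55 Å at the product end. The transition state has a C1-C7 bond order of 0.31 in the transition structure and a C1-C7 distance of 2.30 Å at the saddle point. The guess of 2.35 Å for C1-C7 ended up 0.05 Å too long. The potential was fitted to ωB97M-V/def2-TZVPD. The energy of the saddle point was lowered by three tenths of a kcal/mol, to match DFT on similar steps.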